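`C[SiH:9](C)[CH2:6][CH:7]=[O:2]>>C[SiH:9](C)[O:2][CH:7]=[CH2:6]`

`C[SiH:9](C)[CH2:6][C:7](C1CCCC1)=[O:2]>>C[SiH:9](C)[O:2][C:7](C1CCCC1)=[CH2:6]`

Each of the two reactions drawn here, read from left to right, is a 1,3-shift of a silyl group from carbon to oxygen.

One group is all that changes between the two drawings: the group on C7, a hydrogen in the hydrogen member and a cyclopentyl ring in the cyclopentyl member. That ring is a saturated circle of five carbons, joined through one of them. The hydrogen member is an aldehyde and the cyclopentyl member a ketone. Both carry the same silyl end: Si9 holds two methyl groups and a hydrogen and is bonded to the methylene carbon C6, and C6 is bonded to the carbonyl carbon C7, which is double-bonded to O2. In both reactions the Si9-O2 bond forms and the Si9-C6 bond breaks, in the same step. C7-O2 drops to a single bond and C6-C7 rises to a double bond. The changed group stands on C7, next to both O2 and C6, the two atoms at the far ends of the bonds that form and break at Si9; C7 itself has no bond to Si9 at either end of the reaction. Each product is a silyl enol ether: C6 is now a terminal methylene double-bonded to C7, and O2 links C7 to Si9, with the hydrogen or the cyclopentyl ring still on C7.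

All barriers here are electronic energies in the gas phase; one set of geometries, from B3LYP-D3(BJ)/def2-SVP, serves both levels; both members' barriers are counted from the reactant at its lowest located minimum; gaps of 1.0 kcal/mol or less are left uncalled.

For the hydrogen member the barrier at B3LYP-D3(BJ)/def2-SVP is 35.0 kcal/mol, for the cyclopentyl member it is 33.7 kcal/mol: the cyclopentyl member has the lower barrier, by 1.3 kcal/mol.

At ωB97M-V/def2-TZVP, the hydrogen member has a barrier of 31.8 kcal/mol and the cyclopentyl member one of 30.4 kcal/mol; the cyclopentyl member's is the lower by 1.4 kcal/mol.

From B3LYP-D3(BJ)/def2-SVP to ωB97M-V/def2-TZVP the hydrogen member's barrier moves by -3.2 kcal/mol and the cyclopentyl member's by -3.3 kcal/mol: the gap (the cyclopentyl member's barrier less the hydrogen member's) goes from -1.3 kcal/mol to -1.4 kcal/mol and so moves by 0.1 kcal/mol.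

For the 196 pairs counted in this class, which 185 reactions make up, 3.4 kcal/mol is the median size of a barrier's move and 0.4 kcal/mol that of a gap's; eight of ten gaps move by 0.8 kcal/mol or less; where the gap is called at B3LYP-D3(BJ)/def2-SVP, in 127 pairs, the order holds at ωB97M-V/def2-TZVP in 117, turns in none and is too close to call in 10; the count takes in this pair too.

If a further pair of this class is in question, take the gap at B3LYP-D3(BJ)/def2-SVP as the estimate of the gap at ωB97M-V/def2-TZVP, usually to within 0.8 kcal/mol; a single barrier is another matter: its median move, 3.4 kcal/mol, is at least twice the gap's, 0.4 kcal/mol; how true either level is lies outside these numbers.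

This pair's gap moves by 0.1 kcal/mol, within the allowance of 0.8 kcal/mol; the order of the two holds, with the cyclopentyl member the lower at B3LYP-D3(BJ)/def2-SVP as at ωB97M-V/def2-TZVP.

How often such an estimate holds was counted on some computed cases of the class; for further cases it may hold less often.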